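`C/[N+:1]([O-:9])=[CH:4]/c1ccc(F)cc1.FC(F)C[C:7]#[CH:5]`

How high is the barrier of this step, and which number should I call "the barrier"?

Look first at the groups on the reacting atoms. N1 carries a methyl group and O9, and C4 carries a hydrogen and a para-fluorophenyl ring. In the other molecule C5 is the terminal alkyne carbon with its hydrogen, and C7 carries a methylene leading to a difluoromethyl end. The step as drawn is `C/[N+:1]([O-:9])=[CH:4]/c1ccc(F)cc1.FC(F)C[C:7]#[CH:5]>>C[N:1]1[O:9][C:7](CC(F)F)=[CH:5][C@@H:4]1c1ccc(F)cc1`. The step drawn here, read from left to right, is a 1,3-dipolar cycloaddition of a nitrone to an alkyne. C4-C5 and O9-C7 are the new bonds, and C4-N1 drops to a single bond. At the transition state the reacting atoms form a ring of five atoms.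

The forecaster judged the alkyne nearly unactivated because a methylene insulated its difluoromethyl group. It also expected a fairly large frontier orbital gap. The para fluorine should matter little at the nitrone carbon. Losing aryl conjugation in the nitrone should cost a little as well. For the overall energy, the forecaster reasoned that each partner gave up a pi bond for a new sigma bond. It expected a downhill step because an alkene would remain in the ring. The weak nitrogen-oxygen bond in the ring should temper that gain.

A number needs a convention: unless something else is named, barriers are counted from the separated molecules and given in electronic energy, in the gas phase, at ωB97M-V/def2-TZVP//B3LYP-D3(BJ)/def2-SVP. For this saddle point the calculation gives a barrier of 13.4 kcal/mol at ωB97M-V/def2-TZVP//B3LYP-D3(BJ)/def2-SVP in the gas phase, in electronic energy, above the separated molecules. The blind forecast of 16.0 kcal/mol for the barrier in electronic energy above the separated molecules at ωB97M-V/def2-TZVP//B3LYP-D3(BJ)/def2-SVP in the gas phase proved 2.6 kcal/mol too high.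

The same saddle point carries other numbers. Keeping the structures of the saddle point and of the minima on both sides as B3LYP-D3(BJ)/def2-SVP gave them, the barrier in electronic energy above the separated molecules in the gas phase is 8.6 kcal/mol at B3LYP-D3(BJ)/def2-SVP, 11.0 kcal/mol at ωB97X-D/def2-SVP, 16.8 kcal/mol at ωB97X-D/def2-TZVP and 13.4 kcal/mol at ωB97M-V/def2-TZVP. Now the shifts. Going from B3LYP-D3(BJ)/def2-SVP to ωB97X-D/def2-SVP//B3LYP-D3(BJ)/def2-SVP, in electronic energy in the gas phase, raises the barrier, counted from the separated molecules, by 2.4 kcal/mol. In the same way, going from B3LYP-D3(BJ)/def2-SVP to ωB97X-D/def2-TZVP//B3LYP-D3(BJ)/def2-SVP, in electronic energy in the gas phase, raises the barrier, counted from the separated molecules, by 8.2 kcal/mol.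

That leaves where the step leads. The step has a -48.6 kcal/mol reaction energy at ωB97M-V/def2-TZVP//B3LYP-D3(BJ)/def2-SVP in the gas phase, in electronic energy, between the separate, relaxed molecules of the two sides. The blind forecast of -38.0 kcal/mol for the reaction energy in electronic energy between the separate, relaxed molecules of the two sides at ωB97M-V/def2-TZVP//B3LYP-D3(BJ)/def2-SVP in the gas phase proved 10.6 kcal/mol too high. The path has a -42.0 kcal/mol reaction energy at ωB97M-V/def2-TZVP//B3LYP-D3(BJ)/def2-SVP in the gas phase, in electronic energy, between the minima at the two ends of the path. The same path has a -36.6 kcal/mol reaction energy at B3LYP-D3(BJ)/def2-SVP in the gas phase, in electronic energy, between the minima at the two ends of the path.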